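`CC(C)(O[C@@](Oc1ccccc1)([O-:3])[NH2+:5][C@H]1[C@@H](CO)C[C@H](C1)n1c([nH]c(c(c1)C)=O)=O)C.c1c[c:4]([nH:2]cc1)=[O:10]`

What are the barrier of the following step and the lengths of N5-H5 and N2-H2 at its transition state: `CC(C)(O[C@@](Oc1ccccc1)([O-:3])[NH2+:5][C@H]1[C@@H](CO)C[C@H](C1)n1c([nH]c(c(c1)C)=O)=O)C.c1c[c:4]([nH:2]cc1)=[O:10]>>c1ccc(O[C@@](OC(C)(C)C)([NH:5][C@@H]2C[C@H](n3cc(c(=O)[nH]c3=O)C)C[C@@H]2CO)[OH:3])cc1.[n:2]1[c:4](cccc1)[OH:10]`? The forecaster saw the structures and the bonds that change; it saw no number of the calculation.

On the left stand the substrate `Cc1cn(c([nH]c1=O)=O)[C@H]1C[C@@H]([NH2+:5][C@](Oc2ccccc2)([O-:3])OC(C)(C)C)[C@@H](CO)C1` and the pyridone `[nH:2]1[c:4](cccc1)=[O:10]`. On the right stand the neutral adduct `C(C)(C)(O[C@]([NH:5][C@H]1[C@@H](CO)C[C@H](C1)n1cc(C)c(=O)[nH]c1=O)([OH:3])Oc1ccccc1)C` and `c1cc[c:4]([OH:10])[n:2]c1`. The substrate carries a positive charge on N5 and a negative charge on O3, and N5 is bonded to the carbon that bears O3. That carbon also bears a phenoxy group and a tert-butoxy group. In the pyridone, H2 sits on N2, and O10 is doubly bonded to C4, the ring neighbour of N2. O3-H2 and H5-O10 form; N5-H5 and N2-H2 break. As drawn, the step is a proton relay via 2-pyridone which converts a zwitterionic tetrahedral adduct into the neutral form.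

The forecaster pictured the pyridone as a shuttle with two functions. It reasoned that the charge separation in the substrate would be poorly supported in the gas phase. It argued that neutralising the charges should release a great deal of energy. The forecaster mistakenly thought that the hydroxypyridine form would be the less favoured tautomer; in the gas phase it is slightly the more stable one. The forecaster judged that the cyclic arrangement would be roomy enough for two fairly linear transfers. It thought that this arrangement would cost little. The forecaster expected the two transfers to be concerted but asynchronous. It reasoned that O3 should be the strongest base present and that the hydrogen on N2 should be fairly acidic. H2 should therefore be the proton that has moved more at the transition state. The forecaster expected N2-H2 to be stretched a good deal there. It expected N5-H5 to be stretched only modestly, because the ammonium hydrogen should begin to move only once O10 gains anionic character. The forecaster reasoned that the energy needed would mostly be that of reorganising the weak contacts and stretching these bonds.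

The first question is how high the barrier stands. Geometries and energies were taken from the neural network potential OrbMol v2. Gas-phase electronic energy is meant, counted from the reactant-side minimum; at the reactant end the molecules lie together as one complex. The calculation arrives at a barrier that comes to 4.3 kcal/mol. The blind guess of 3.0 kcal/mol for the barrier lies 1.3 kcal/mol under the calculated value. Just one starting conformer and arrangement of the partners was followed.

The bonds come next. The Wiberg bond orders were computed with GFN2-xTB. The two bonds that form appear as O3-H2 at 1.16 Å at the saddle and H5-O10 at 1.53 Å in the transition state. Their final values are O3-H2 at 0.99 Å at the product end of the path and H5-O10 at 1.01 Å at the path's product end. Their bond orders come to O3-H2 with a bond order of 0.49 in the transition state and H5-O10 with a bond order of 0.17. The bond between O10 and C4 shows O10-C4 with a bond order of 1.37. The two bonds that break show N5-H5 with a bond order of 0.71 and N2-H2 with a bond order of 0.37.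

On the ammonium side the calculation places N5-H5 at 1.04 Å at the reactant end and N5-H5 at 1.09 Å at the saddle. The guess of 1.12 Å for N5-H5 is 0.03 Å longer than the calculated value. On the pyridone side the optimised structures have an N2-H2 length of 1.05 Å at the path's reactant end and N2-H2 at 1.34 Å in the transition structure. The guess of 1.30 Å for N2-H2 is 0.04 Å shorter than the calculated value. The potential stands in for ωB97M-V/def2-TZVPD. One shift fitted to DFT on similar steps lowered the energy of the saddle point by three tenths of a kcal/mol. Zero-point energy is not part of the electronic energies, and a hydrogen moves in this step.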